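Start with the drawing, the way you would on a bench sheet: `C/[N+:1]([CH2-:6])=[CH:2]\C#N.C[CH:9]=[CH2:3]>>C[N:1]1[CH2:6][C@@H:9](C)[CH2:3][C@@H:2]1C#N`. The ylide `[CH2-:6]/[N+:1](C)=[CH:2]/C#N` has a methyl group on N1, a cyano group on C2 and an unsubstituted methylene end at C6. The alkene `[CH2:3]=[CH:9]C` has a methyl group on C9 and an unsubstituted methylene end at C3. That is the methyl member. Two bonds form, C2-C3 and C6-C9. The product, `C[C@H]1C[C@H](C#N)N(C)C1`, has a five-membered ring.

The methylseleno member takes `C=C[Se]C` in place of that alkene, and the ylide stays as it was: `C/[N+:1]([CH2-:6])=[CH:2]\C#N.C[Se][CH:9]=[CH2:3]>>C[Se][C@@H:9]1[CH2:6][N:1](C)[C@@H:2](C#N)[CH2:3]1`. The changed group stands directly on C9, an atom that takes up a new bond.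

The forecaster reasoned that the cyano group would lower the ylide's empty orbital and, probably mistakenly, that it would make C2 the electrophilic end, which in this ylide is more likely C6. It reasoned that the reaction should then benefit from an alkene that is electron-rich at C3. It thought a methyl group would raise the alkene's filled orbital only a little. Selenium lone pairs should do much more by conjugating with the double bond and polarising it toward C3. It expected the frontier gap to narrow as a result. It judged that the long carbon-selenium bond would keep the group's size from costing much. The forecaster concluded that the methylseleno member would have the lower barrier, and it guessed a figure for the gap.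

Unless something else is named, an energy here is an electronic energy at ωB97M-V/def2-TZVP on geometries from B3LYP-D3(BJ)/def2-SVP in the gas phase, and a barrier is counted from the separated molecules. The blind forecast that the methylseleno member would have the lower barrier holds: the barrier in electronic energy above the separated molecules at ωB97M-V/def2-TZVP//B3LYP-D3(BJ)/def2-SVP in the gas phase for the methyl member, 3.2 kcal/mol, is higher than that for the methylseleno member, 1.3 kcal/mol. On the size of the gap, the blind forecast of 3.0 kcal/mol for the gap by which the methylseleno member would lie below the other, both barriers taken in electronic energy above the separated molecules at ωB97M-V/def2-TZVP//B3LYP-D3(BJ)/def2-SVP in the gas phase, came out 1.1 kcal/mol too large, which counts as a hit. In the calculation, the barrier in electronic energy above the separated molecules at ωB97M-V/def2-TZVP//B3LYP-D3(BJ)/def2-SVP in the gas phase of the methylseleno member lies 1.9 kcal/mol below that of the methyl member.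

Now to the transition states. The group stands on C9. The next bond to ask about is C6-C9. C6-C9 at the transition state of the methyl member, 2.34 Å, is shorter than that bond at the transition state of the methylseleno member, 2.42 Å. The bond away from the group, at the C3 end, comes next. C2-C3 at the transition state of the methyl member, 2.46 Å, is longer than that bond at the transition state of the methylseleno member, 2.40 Å. Each member's own pair of distances deserves a look too. C6-C9 at the transition state of the methyl member, 2.34 Å, is shorter than C2-C3, 2.46 Å, while C2-C3 at the transition state of the methylseleno member, 2.40 Å, and C6-C9, 2.42 Å, are about the same.

Distance is one measure, bond order another. Bond orders are Wiberg bond orders in the IAO basis, at B3LYP-D3(BJ)/def2-SVP. How far have the two new bonds come? The mean share of their change in bond order that the two forming bonds have made at the transition state of the methyl member, 26%, and that at the transition state of the methylseleno member, 28%, are about the same. At the transition state of the methyl member, C6-C9 and C2-C3 are about equally far along, and C6-C9 and C2-C3 are about equally far along at the transition state of the methylseleno member. On how evenly the two bonds change, the synchronicity at the transition state of the methylseleno member, 1.00, is larger than that at the transition state of the methyl member, 0.93. The transition state is early in both members.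

As for where the step ends, the reaction energy in electronic energy between the separate, relaxed molecules of the two sides at ωB97M-V/def2-TZVP//B3LYP-D3(BJ)/def2-SVP in the gas phase for the methyl member, -64.1 kcal/mol, and that for the methylseleno member, -64.2 kcal/mol, are about the same. For comparison, the barrier in electronic energy above the separated molecules at B3LYP-D3(BJ)/def2-SVP in the gas phase for the methyl member, 0.3 kcal/mol, is higher than that for the methylseleno member, -0.8 kcal/mol.

Does the C6-C9 distance at the transition state go along with the barrier in this pair?

In this pair the lower barrier in electronic energy above the separated molecules at ωB97M-V/def2-TZVP//B3LYP-D3(BJ)/def2-SVP in the gas phase goes with the longer C6-C9 distance at the transition state.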